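The formyl member: `C[C:7]1=[C:9](C=O)[CH2:5][C:2](=O)[O:3][CH2:6]1>>C[C:7]([C:9](C=O)=[CH2:5])=[CH2:6].O=[C:2]=[O:3]`. The fluoro member: `C[C:7]1=[C:9](F)[CH2:5][C:2](=O)[O:3][CH2:6]1>>C[C:7]([C:9](F)=[CH2:5])=[CH2:6].O=[C:2]=[O:3]`.

Each of the two reactions drawn here, read from left to right, is a retro-hetero-Diels-Alder loss of carbon dioxide from a 3,6-dihydro-2-pyranone to a diene.

One difference between the two structures: the group on C9 is a formyl group in the formyl member and a fluorine atom in the fluoro member. Everything else is shared. Each reactant is a six-membered cyclic ester, with C2, O3, C6, C7, C9 and C5 as its ring atoms. C2 is the carbonyl carbon, O3 is the ring oxygen of the ester, and C5 and C6 are ring methylene carbons. C7 and C9 carry the ring double bond, and C7 also bears a methyl group.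

Bond changes, the same for both members: two bonds break, C5-C2 and C6-O3. No pair of atoms that starts apart ends up bonded. C5-C9 rises to a double bond, C7-C6 rises to a double bond, O3-C2 rises to a double bond, and C9-C7 drops to a single bond. Where the changed group sits: on C9, which keeps all its neighbours and is directly bonded to C5, one end of the breaking C5-C2 bond. Products: carbon dioxide, holding C2, O3 and the carbonyl oxygen, and the diene, with the chain C5, C9, C7, C6, the methyl group on C7 and the formyl group or fluorine atom still on C9.

Two barriers that lie 1.0 kcal/mol or less apart count as too close to call; a barrier means, for both members, the height above the reactant at its lowest located minimum; every barrier below is an electronic energy in the gas phase; each structure is the one optimised at B3LYP-D3(BJ)/def2-SVP, whatever the level of its energy.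

At B3LYP-D3(BJ)/def2-SVP the barrier is 44.8 kcal/mol for the formyl member and 38.5 kcal/mol for the fluoro member; the gap is 6.3 kcal/mol, and the lower barrier is the fluoro member's.

The formyl member comes to a barrier of 51.0 kcal/mol at ωB97M-V/def2-TZVP, the fluoro member to one of 43.4 kcal/mol: the fluoro member has the lower one, by 7.6 kcal/mol.

The change from B3LYP-D3(BJ)/def2-SVP to ωB97M-V/def2-TZVP moves the formyl member's barrier by +6.2 kcal/mol and the fluoro member's by +4.9 kcal/mol; with its sign, as the fluoro member's barrier less the formyl member's, the gap reads -6.3 kcal/mol and then -7.6 kcal/mol: a move of 1.3 kcal/mol.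

Taking the counted pairs of the class together, 387 pairs of 306 reactions, 5.7 kcal/mol is the median size of a barrier's move and 0.6 kcal/mol that of a gap's; eight of ten gaps move by 1.3 kcal/mol or less; 267 of the pairs have a gap that is called at B3LYP-D3(BJ)/def2-SVP: at ωB97M-V/def2-TZVP the order is kept in 226 of these, turned round in none and too close to call in 41; this pair is among those counted.

Should a further pair of this class come up, the estimate of the gap at ωB97M-V/def2-TZVP is the gap at B3LYP-D3(BJ)/def2-SVP, to within 1.3 kcal/mol in eight cases of ten; a single barrier is another matter: its median move, 5.7 kcal/mol, is at least twice the gap's, 0.6 kcal/mol; none of these numbers says how accurate either level is.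

Here the gap moves by 1.3 kcal/mol and so lies within the 1.3 kcal/mol that eight of ten keep; the fluoro member has the lower barrier at B3LYP-D3(BJ)/def2-SVP and at ωB97M-V/def2-TZVP alike: the order holds.

How often such an estimate holds was counted on some computed cases of the class; for further cases it may hold less often.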